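`CC(=O)[C:9](C)=[N+:7]=[N-:5].C1COC([C:4]#[CH:1])O1`

C9-C1 and N5-C4 are the two bonds to be made in `CC(=O)[C:9](C)=[N+:7]=[N-:5].C1COC([C:4]#[CH:1])O1>>CC(=O)[C@:9]1(C)[N:7]=[N:5][C:4](C2OCCO2)=[CH:1]1`. The step drawn here, read from left to right, is a 1,3-dipolar cycloaddition of a diazo compound to an alkyne. The diazo compound is `CC(=O)[C:9](C)=[N+:7]=[N-:5]`: C9 carries a methyl group and an acetyl group and is double-bonded to N7, which bears the positive charge, while the terminal nitrogen N5 bears the negative charge. The alkyne is `[CH:1]#[C:4]C1OCCO1`: its terminal carbon C1 bears one hydrogen, and C4 bears a five-membered ring of three carbons and two oxygens, attached through the carbon that lies between the two oxygens. C9-N7 drops to a single bond, and C1-C4 drops to a double bond. The product `CC(=O)[C@@:9]1(C)[CH:1]=[C:4](C2OCCO2)[N:5]=[N:7]1` has a new five-membered ring made up of C9, N7, N5, C4 and C1, and its drawing carries no formal charges. C9 now has four single bonds: to the methyl group, the acetyl group, N7 and C1. C1 bears its hydrogen and C4 the oxygen-containing ring, with N5 as the new neighbour of C4. Geometries from B3LYP-D3(BJ)/def2-SVP; on them electronic energies in the gas phase, barriers from the complex of the two partners. This step's barrier reads 19.2 kcal/mol at B3LYP-D3(BJ)/def2-SVP and 20.1 kcal/mol at B3LYP-D3(BJ)/def2-TZVP, a move by +0.9 kcal/mol. The moves of 54 steps computed alike in its class have the median +0.7 kcal/mol; eight of ten of those steps lie between 0.0 kcal/mol and +1.2 kcal/mol: this step lies inside that span. For a next step of this class computed alike, add the class's median to its barrier at B3LYP-D3(BJ)/def2-SVP and allow 0.7 kcal/mol either way for the barrier at B3LYP-D3(BJ)/def2-TZVP: for eight of ten or more of the counted steps the allowance was enough. The bare distance between this step's two barriers is 0.9 kcal/mol; with the median added the sum reads 19.9 kcal/mol and misses by 0.2 kcal/mol: within the allowance. This step is itself among the 54 steps counted.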